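Student: How does a computed barrier move on the way from electronic energy to free energy, and do two quite different reactions take the same steps?

Tutor: We begin with two reactions as drawn. The first reaction is `C[C@H]1O[C@@H:3](C)[CH2:13][O:14]1>>C[C@@H](O[CH2:3]C)[O+:14]=[CH-:13]` and the second reaction is `[n:1]1[cH:12][n:10][cH:4][cH:9][cH:7]1>>[N:1]1=[CH:7][CH:9]2[CH:12]1[N:10]=[CH:4]2`. They share no molecule, and each has its own set of atom labels.

Start with the first reaction. What goes in is `C[C@H]1O[C@@H:3](C)[CH2:13][O:14]1`, a dioxolane with two methyl groups. It is a five-membered ring made of three carbon atoms and two oxygen atoms, and both oxygen atoms are bonded to one ring carbon that carries a methyl group and a hydrogen. Going round from that carbon, one oxygen leads to C3, which bears the other methyl group. C3 is bonded to C13, a methylene carbon that holds H13, and C13 is bonded to O14, the oxygen that completes the ring.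

Which bonds change? The ring bond C3-C13 breaks, and with it the ring is opened. H13 changes its place: C13-H13 breaks and C3-H13 forms. The bond C13-O14 rises to a double bond. That makes one bond that forms and two that break. At the transition state three of the four named atoms form a ring, and a bond that changes lies outside it. The product is `C[C@@H](O[CH2:3]C)[O+:14]=[CH-:13]`, an open chain. C3 is now the methylene carbon of an ethyl group on the ether oxygen, and the methyl-bearing carbon between the two oxygen atoms keeps all its neighbours. The chain ends in O14, drawn with a formal positive charge and doubly bonded to C13, which keeps one hydrogen and is drawn with a formal negative charge. Both charges are new. How high is the barrier, kind of energy by kind of energy?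

The level is ωB97M-V/def2-TZVP on geometries from B3LYP-D3(BJ)/def2-SVP in the gas phase throughout; each barrier is counted from the minimum at the reactant end of the path. Temperature 298.15 K; zero-point and thermal terms from the frequencies at B3LYP-D3(BJ)/def2-SVP. For the first reaction, in kcal/mol: 83.9 in electronic energy, 79.5 with zero-point energy, 79.5 as an enthalpy, 79.7 as a free energy (harmonic, 1 atm), 79.5 as a free energy (low modes after Grimme, 1 M).

Now the second reaction. What goes in is `[n:1]1[cH:12][n:10][cH:4][cH:9][cH:7]1`, pyrimidine. It is a six-membered ring of four carbon atoms and two nitrogen atoms, drawn with delocalised ring bonds, and every carbon carries one hydrogen. C12 is bonded to both nitrogen atoms, N1 and N10. N1 goes on to C7, N10 goes on to C4, and C7 and C4 both meet at C9, which is three bonds away from C12 either way round.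

What changes here? Across the ring, C9-C12 forms, and it is the one bond that forms; none breaks. The ring bonds are redrawn around it. At C9, C9-C7 drops to a single bond and C9-C4 drops to a single bond. At C12, N1-C12 drops to a single bond and C12-N10 drops to a single bond. In between, C7-N1 rises to a double bond and N10-C4 rises to a double bond. The product is `[N:1]1=[CH:7][CH:9]2[CH:12]1[N:10]=[CH:4]2`. It holds two four-membered rings that share one edge, the new bond, and each ring contains one carbon-nitrogen double bond. All hydrogen atoms stay on the carbon atoms that held them at the start, and the drawing carries no formal charge. What are the five numbers for this ring closure?

The barrier of the second reaction, kind by kind, in kcal/mol: 84.4 (electronic energy), 81.6 (with zero-point energy), 81.6 (enthalpy), 81.3 (free energy, harmonic, 1 atm), 81.3 (free energy, low modes after Grimme, 1 M).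

Set the two drawings side by side. Each starts from a single ring with two heteroatoms in it. In the first reaction a ring is opened and the product has none; in the second reaction one ring becomes two. The first reaction ends with a pair of formal charges, the second reaction with a neutral drawing. The starting ring of the first reaction has single bonds only, that of the second reaction is unsaturated all the way round. Among the features this comparison looks at, one or more of the bonds that form or break in the first reaction end at a hydrogen atom, in the second reaction none does; both start from one molecule and end as one.

What does each step between the kinds of energy do to the two barriers? On the zero-point term, zero-point energy shifts the first reaction's barrier by -4.4 kcal/mol and the second reaction's by -2.8 kcal/mol; 1.6 kcal/mol lies between the two steps, and the lower one is the first reaction's. For the step that comes behind the enthalpy, going from enthalpy to free energy (harmonic, 1 atm) moves the first reaction's barrier by +0.2 kcal/mol and the second's by -0.3 kcal/mol: about the same step in both. How do the two zero-point steps stand among many computed reactions of their own kinds? -4.4 kcal/mol is the first reaction's zero-point step; the 2,900 computed reactions from one molecule with a hydrogen among the atoms whose bonds form or break have a median of -3.7 kcal/mol, with the first tenth at -5.5 kcal/mol and the last at -2.6 kcal/mol: it lies between the two tenths. The second reaction's zero-point step, -2.8 kcal/mol, lies between the first and the last tenth of the 4,051 computed reactions from one molecule with no hydrogen among the atoms whose bonds form or break: median -1.8 kcal/mol, first and last tenth -3.3 kcal/mol and -0.8 kcal/mol. The fifth number of each reaction also changes the standard state. Moving the standard state from 1 atm to 1 M leaves both free-energy barriers as they are: in each reaction one species goes in and one saddle point comes out. Next come the two barriers side by side. In electronic energy the two barriers lie within 1.0 kcal/mol of each other; in free energy (low modes after Grimme, 1 M) the second reaction's is the higher by 1.8 kcal/mol. And which of two zero-point steps is the lower one in other pairs like this? The zero-point step is the lower where a hydrogen is among the atoms whose bonds form or break, as in 81 of 100 pairs of this kind.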